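Student: Where along the path do the bonds change when `C=C=O` inserts into `NC(=O)O`, and how high is the climb?

Let us begin with what the drawings tell us. In `[O:2]=[C:3]=[CH2:7]` the carbon C3 stands in the middle, doubly bonded to the oxygen O2 on one side and to the methylene carbon C7 on the other. In `O=[C:8](O)[NH2:4]` the carbon C8 carries a carbonyl oxygen, a hydroxyl group and the amino nitrogen N4. The product is `O=[C:8](O)[CH2:7][C:3](=[O:2])[NH2:4]`, in which C7 is a methylene bridge between an amide carbon and a carboxylic acid carbon. To get there, C7-C8 forms, C3-N4 forms and C8-N4 breaks. The bond C7-C3 drops to a single bond. The four atoms C3, C7, C8 and N4 make up a ring of four atoms in the transition state.

What would one expect from the structures alone? The forecaster reasoned that N4 would attack C3 with its lone pair and that negative charge would then build on C7 and O2. It thought that C7 would subsequently reach for the carboxyl carbon while nitrogen departs from it. The forecaster expected a path in two stages for that reason, with the nitrogen addition as one phase and the migration as the other. Within the migration, the forecaster expected the new carbon-carbon bond to be built ahead of the loss of the old carbon-nitrogen bond. It judged that breaking an amide-type bond in a four-membered arrangement should be costly. The forecaster also expected the migration to be still in progress at the saddle, so that the transition state should be central.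

Now we walk the path. Two conventions are needed beforehand. On the energies, barriers are counted from the complex of the two partners; unless something else is named they are given in electronic energy, in the gas phase, at B3LYP-D3(BJ)/def2-SVP. On the bonding measures, charges are IAO charges and bond orders are Wiberg bond orders in the IAO basis.

Look at the start of the stretch, and at where the four ring atoms stand relative to each other there: 1% into the stretch of the path in which the bonds change, the electronic energy at B3LYP-D3(BJ)/def2-SVP in the gas phase stands at 10.5 kcal/mol above the complex of the two partners; C7-C8 is 2.79 Å long (bond order 0.01), C3-N4 is 2.30 Å long (0.10), C8-N4 is 1.37 Å long (1.12).

Next comes the top. The calculation gives a barrier of 45.3 kcal/mol in electronic energy above the complex of the two partners at B3LYP-D3(BJ)/def2-SVP in the gas phase. With the second method on the same geometry it gives a barrier of 46.8 kcal/mol in electronic energy above the complex of the two partners at ωB97M-V/def2-TZVP//B3LYP-D3(BJ)/def2-SVP in the gas phase. On the height, the blind forecast of 42.0 kcal/mol for the barrier in electronic energy above the complex of the two partners at B3LYP-D3(BJ)/def2-SVP in the gas phase came out 3.3 kcal/mol too low.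

Where does this summit lie? By the calculation, the transition state lies at 50% of the stretch of the path in which the bonds change. On its position, the blind forecast that the transition state would be central holds: judged by how far the bond changes have come, the transition state is central.

Beyond the summit, look at the same three distances once again, now on the product side: 75% into the stretch of the path in which the bonds change, the electronic energy at B3LYP-D3(BJ)/def2-SVP in the gas phase stands at 24.7 kcal/mol above the complex of the two partners; C7-C8 is 1.65 Å long (bond order 0.86), C3-N4 is 1.47 Å long (0.94), C8-N4 is 1.89 Å long (0.31).

Do the bonds change one by one? The calculation marks a midpoint for each bond: C3-N4 is half changed at 43% of the stretch of the path in which the bonds change, C7-C8 is half changed at 52% of that stretch, and C8-N4 is half changed at 58% of that stretch. On the sequence, the blind forecast that C7-C8 would change before C8-N4 along the path has the numbers leaning in its favour: they put C7-C8 ahead, though not by enough on every measure for a firm call. On the shape of the path, the forecast that the path would run in two stages does not hold: the path has a single stage.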